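`N#[C:1][CH2:7]/[C:5](N)=[N:3]/O`

Start with the ring. At the saddle point the reacting atoms C1, C7, C5 and N3 form a ring of four atoms, and every bond that changes lies in it.

I read the reactant `N#[C:1][CH2:7]/[C:5](N)=[N:3]/O` atom by atom. C1 is the carbon of the cyano group. It hangs on the methylene carbon C7. C7 is joined to C5. C5 carries the amino group and is double-bonded to N3. N3 carries the hydroxyl group.

Now the product `N#[C:1][N:3](O)[C:5](N)=[CH2:7]`. The cyano group has moved. C7-C1 breaks. N3-C1 forms. C7-C5 rises to a double bond. C5-N3 drops to a single bond. That closes the book-keeping: one bond forms, one bond breaks, and the double bond shifts across C5. The cyano carbon walks from one end of the three-atom chain C7, C5, N3 to the other end.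

I need a convention before any energy comes in. Here it is: barriers are counted from the minimum at the reactant end of the path; unless something else is named they are given in electronic energy, in the gas phase, at B3LYP-D3(BJ)/def2-SVP. The saddle point and the minima on both sides were optimised at B3LYP-D3(BJ)/def2-SVP; each other level is a single point on those structures.

What is open? How high is the climb to the four-atom ring? How much does that number move when the level changes while the structures stay as they are?

Shifts come before barriers. I take the neighbour in name as my opening move: going from B3LYP-D3(BJ)/def2-SVP to B3LYP/def2-SVP//B3LYP-D3(BJ)/def2-SVP, in electronic energy in the gas phase, moves the barrier, counted from the minimum at the reactant end of the path, by 0.2 kcal/mol, which counts as about the same. Then the other level: going from B3LYP-D3(BJ)/def2-SVP to M06-2X/def2-TZVP//B3LYP-D3(BJ)/def2-SVP, in electronic energy in the gas phase, raises the barrier, counted from the minimum at the reactant end of the path, by 4.7 kcal/mol.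

Now the barriers themselves, same order of levels: with the saddle point and the minima on both sides kept as optimised at B3LYP-D3(BJ)/def2-SVP, the barrier in electronic energy above the minimum at the reactant end of the path in the gas phase comes to 64.2 kcal/mol at B3LYP-D3(BJ)/def2-SVP, 64.4 kcal/mol at B3LYP/def2-SVP and 68.9 kcal/mol at M06-2X/def2-TZVP.

One question is left. Where does the product end of the path lie against the reactant end? At the geometry's own level the calculation finds a reaction energy in electronic energy between the minima at the two ends of the path at B3LYP-D3(BJ)/def2-SVP in the gas phase that comes to 25.7 kcal/mol. The next level in line yields a reaction energy in electronic energy between the minima at the two ends of the path at B3LYP/def2-SVP//B3LYP-D3(BJ)/def2-SVP in the gas phase that comes to 26.2 kcal/mol. The remaining level shows a reaction energy in electronic energy between the minima at the two ends of the path at M06-2X/def2-TZVP//B3LYP-D3(BJ)/def2-SVP in the gas phase that comes to 27.7 kcal/mol.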